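Bonds in `COC(=O)[C:4](C)=[N+:9]=[N-:1].CC[C:5](C)=[S:6]>>CC[C@@:5]1(C)[N:1]=[N:9][C@@:4](C)(C(=O)OC)[S:6]1`: C4-S6 and N1-C5 form. C4-N9 drops to a single bond, and S6-C5 drops to a single bond. As drawn, from left to right, this step is a 1,3-dipolar cycloaddition of a diazo compound to a thiocarbonyl group. Partner A is `COC(=O)[C:4](C)=[N+:9]=[N-:1]`, which bears N1, C4 and N9, and partner B is `CC[C:5](C)=[S:6]`, which bears C5 and S6. C4 carries a methyl group and the ester group; C5 carries a methyl group and an ethyl group. C4, N9, N1, C5 and S6 end up in a ring of five atoms.

Open questions for myself: does one new bond run ahead of the other, how far along is each at the saddle point, which partner gives electrons, how high is the climb, and where does the step end?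

Geometry first. The optimised structure has C4-S6 at 2.48 Å and N1-C5 at 2.13 Å at the transition state, along with a single imaginary frequency of 340i cm-1. For comparison, the finished ring has a C4-S6 distance of 1.85 Å at the product end of the path and an N1-C5 distance of 1.48 Å.

Bond orders are Wiberg bond orders in the IAO basis and charges are IAO charges, at B3LYP-D3(BJ)/def2-SVP. How far has each new bond come? C4-S6 has made 33% of its change in bond order at the transition state, and N1-C5 has made 36% of its change in bond order. Does either run ahead? N1-C5 and C4-S6 are about equally far along at the transition state, and along the path N1-C5 and C4-S6 change together. The transition state is early, and the path runs in one stage. What about the bonds already in place? The saddle point has a C4-N9 bond order of 1.28 at the transition state, an S6-C5 bond order of 1.47 and an N9-N1 bond order of 2.24.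

Which partner gives electrons? Partner A has given up 0.13 e of charge at the transition state, and partner B has taken up 0.13 e of charge at the transition state. C4 carries a charge of -0.11 e on C4 at the reactant end of the path and a charge of 0.01 e on C4 at the transition state. Which orbital pairing has the narrower gap? The gap from the HOMO of partner B to the LUMO of partner A at B3LYP-D3(BJ)/def2-SVP, 4.0 eV, is smaller than the gap from the HOMO of partner A to the LUMO of partner B at B3LYP-D3(BJ)/def2-SVP, 4.5 eV.

Now the energy. What follows is free energy (low modes after Grimme, 1 atm) at ωB97M-V/def2-TZVP on geometries from B3LYP-D3(BJ)/def2-SVP in the gas phase, with each barrier counted from the separated molecules, wherever nothing else is named. How high is the climb? The calculation gives a 23.4 kcal/mol barrier at ωB97M-V/def2-TZVP//B3LYP-D3(BJ)/def2-SVP in the gas phase, in free energy (low modes after Grimme, 1 atm), above the separated molecules. Where does the step end? The computed balance is a reaction energy of -11.0 kcal/mol at ωB97M-V/def2-TZVP//B3LYP-D3(BJ)/def2-SVP in the gas phase, in free energy (low modes after Grimme, 1 atm), between the separate, relaxed molecules of the two sides.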